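`COC[C:1](c1ccco1)=[O+:8][BH3-:9]`

The reacting carbon C1 carries two carbon substituents besides O8: a furan ring, attached through the ring carbon next to the ring oxygen, and a methoxymethyl group. O8 is doubly bonded to C1 as drawn and also bonded to boron B9, with a formal positive charge on O8 and a formal negative charge on B9. B9 bears three hydrogens, and one of them is named H9. The step as drawn is `COC[C:1](c1ccco1)=[O+:8][BH3-:9]>>COC[C@@H:1](c1ccco1)[O:8][BH2:9]`. As drawn, from left to right, this step is a hydride shift from boron to carbon in the Lewis adduct of a borane and a carbonyl compound.

Reading the two sides against each other, H9-C1 forms and B9-H9 breaks. C1-O8 drops to a single bond. In the structure on the right, C1 bears four different groups: the former H9, O8, the furan ring and the methoxymethyl group. The formal charges on O8 and B9 are gone there, and B9 retains two hydrogens. O8 stays bonded to B9 on both sides of the drawing. The furan ring and the methoxymethyl group stay on C1 on both sides as well, and neither takes part in the bonds that change. H9 passes from B9 to C1.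

The drawing stops there; the calculation takes over. What follows is electronic energy at B3LYP-D3(BJ)/def2-SVP in the gas phase, with each barrier counted from the minimum at the reactant end of the path, wherever nothing else is named. By bond order is meant the Wiberg bond order in the IAO basis, by charge the IAO charge.

Where along the path does the transition state lie? The transition state is reached at 11% of the stretch of the path in which the bonds change. How does the transition state stand by the bond orders of H9-C1 and B9-H9? The two forming and breaking bonds have made 12% of their change in bond order at the transition state, on average: by that measure (under 40% early, over 60% late) it is early; where it lies on the way, in per cent of the stretch, is another measure.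

The atom to look at is H9, with its bonds H9-C1 and B9-H9. 11% into the stretch of the path in which the bonds change, the electronic energy at B3LYP-D3(BJ)/def2-SVP in the gas phase stands at 15.4 kcal/mol above the minimum at the reactant end of the path; H9-C1 is 1.95 Å long (bond order 0.10), B9-H9 is 1.26 Å long (0.80). How high is the barrier of the step? The climb comes out as a barrier of 15.4 kcal/mol at B3LYP-D3(BJ)/def2-SVP in the gas phase, in electronic energy, above the minimum at the reactant end of the path. Beside it stands a barrier of 12.8 kcal/mol at ωB97M-V/def2-TZVP//B3LYP-D3(BJ)/def2-SVP in the gas phase, in electronic energy, above the minimum at the reactant end of the path. The path has a single stage.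

Next the eye goes to C1 and H9 once more, through H9-C1 and B9-H9. 77% into the stretch of the path in which the bonds change, the electronic energy at B3LYP-D3(BJ)/def2-SVP in the gas phase stands at 3.3 kcal/mol below the minimum at the reactant end of the path; H9-C1 is 1.13 Å long (bond order 0.81), B9-H9 is 1.85 Å long (0.08). The path goes on beyond the point at 77% of that stretch: the energy there is still 25.6 kcal/mol above the minimum at the product end of the path. For the whole step, the calculation gives a reaction energy of -28.9 kcal/mol at B3LYP-D3(BJ)/def2-SVP in the gas phase, in electronic energy, between the minima at the two ends of the path.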